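What is the barrier of the step `CCC(=O)c1cc[n:3][c:8]([N:9]=[N+:7]=[N-:2])c1>>CCC(=O)c1cc[n:3]2[c:8](c1)[n:9][n:7][n:2]2`, and how does its number depend on the way it is counted?

The azide group sits on C8, next to the ring nitrogen N3. The propanoyl group sits on the ring carbon para to N3. The new bond is N3-N2, from the ring nitrogen to the terminal azide nitrogen, and no bond breaks. In the product a five-membered ring of four nitrogens and one carbon is fused to the six-membered ring. As drawn, from left to right, this step is an azide-tetrazole ring closure.

From the structures one would expect the azide to bend considerably on its way to N3, and the forecaster reasoned that the ring would lose some aromatic character. It thought that the propanoyl group would pull electron density away from N3 and make N3 a weaker nucleophile. That should raise the barrier. The forecaster expected the same group to tip the balance away from the closed form. In the gas phase the closed tetrazole should lie above the open azide.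

From here on, the level is ωB97M-V/def2-TZVP//B3LYP-D3(BJ)/def2-SVP in the gas phase and the energies are given in electronic energy, unless something else is named; a barrier is counted from the reactant at its lowest located minimum. The ring closure faces a 20.1 kcal/mol barrier in electronic energy above the reactant at its lowest located minimum at ωB97M-V/def2-TZVP//B3LYP-D3(BJ)/def2-SVP in the gas phase. As to the climb itself, the blind forecast of 24.0 kcal/mol for the barrier in electronic energy above the reactant at its lowest located minimum at ωB97M-V/def2-TZVP//B3LYP-D3(BJ)/def2-SVP in the gas phase was 3.9 kcal/mol too high.

The end of the path itself is the other starting point, with a 20.1 kcal/mol barrier in electronic energy above the minimum at the reactant end of the path at ωB97M-V/def2-TZVP//B3LYP-D3(BJ)/def2-SVP in the gas phase.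

The level of theory is the next thing to vary. Keeping the structures of the saddle point and of the minima on both sides as B3LYP-D3(BJ)/def2-SVP gave them, the barrier in electronic energy above the reactant at its lowest located minimum in the gas phase is 20.6 kcal/mol at B3LYP-D3(BJ)/def2-SVP, 20.5 kcal/mol at B3LYP-D3(BJ)/def2-TZVP, 20.8 kcal/mol at PBE0-D3(BJ)/def2-SVP, 21.0 kcal/mol at ωB97X-D/6-311+G(d,p) and 20.1 kcal/mol at ωB97M-V/def2-TZVP. Taking the shifts in turn, set against B3LYP-D3(BJ)/def2-SVP, B3LYP-D3(BJ)/def2-TZVP//B3LYP-D3(BJ)/def2-SVP moves the barrier, counted from the reactant at its lowest located minimum, by 0.1 kcal/mol, which counts as about the same, both in electronic energy in the gas phase. Next, set against B3LYP-D3(BJ)/def2-SVP, PBE0-D3(BJ)/def2-SVP//B3LYP-D3(BJ)/def2-SVP moves the barrier, counted from the reactant at its lowest located minimum, by 0.2 kcal/mol, which counts as about the same, both in electronic energy in the gas phase. The last comparison is this one: set against B3LYP-D3(BJ)/def2-SVP, ωB97X-D/6-311+G(d,p)//B3LYP-D3(BJ)/def2-SVP moves the barrier, counted from the reactant at its lowest located minimum, by 0.4 kcal/mol, which counts as about the same, both in electronic energy in the gas phase.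

The continuum media come at the end of the survey. Going from the gas phase to a conductor-like polarizable continuum model of acetonitrile at B3LYP-D3(BJ)/def2-SVP, in electronic energy, lowers the barrier, counted from the reactant at its lowest located minimum, by 1.1 kcal/mol, and going from the gas phase to the SMD (solvation model based on density) continuum model of acetonitrile at B3LYP-D3(BJ)/def2-SVP, in electronic energy, lowers the barrier, counted from the reactant at its lowest located minimum, by 2.0 kcal/mol. Going from the gas phase to a conductor-like polarizable continuum model of toluene at B3LYP-D3(BJ)/def2-SVP, in electronic energy, moves the barrier, counted from the reactant at its lowest located minimum, by 0.6 kcal/mol, which counts as about the same, and going from the gas phase to the SMD (solvation model based on density) continuum model of toluene at B3LYP-D3(BJ)/def2-SVP, in electronic energy, lowers the barrier, counted from the reactant at its lowest located minimum, by 1.3 kcal/mol.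

What remains is where the step leads. The closure ends with a 0.4 kcal/mol reaction energy in electronic energy between the minima at the two ends of the path at B3LYP-D3(BJ)/def2-SVP in the gas phase. It also carries a -5.1 kcal/mol reaction energy in electronic energy between the minima at the two ends of the path at ωB97M-V/def2-TZVP//B3LYP-D3(BJ)/def2-SVP in the gas phase. The step likewise has a -5.1 kcal/mol reaction energy in electronic energy between the separate, relaxed molecules of the two sides at ωB97M-V/def2-TZVP//B3LYP-D3(BJ)/def2-SVP in the gas phase. The blind forecast of 3.0 kcal/mol for the reaction energy in electronic energy between the separate, relaxed molecules of the two sides at ωB97M-V/def2-TZVP//B3LYP-D3(BJ)/def2-SVP in the gas phase was 8.1 kcal/mol too high.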